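`COc1ccc([N+:5]([CH-:7][C:2](C)=[CH2:8])=[CH2:4])cc1>>COc1ccc([N:5]2[CH:7]=[C:2](C)[CH2:8][CH2:4]2)cc1`

`C[C:2](=[CH2:8])[CH-:7][N+:5](c1ccc(C#N)cc1)=[CH2:4]>>C[C:2]1=[CH:7][N:5](c2ccc(C#N)cc2)[CH2:4][CH2:8]1`

One class holds both reactions shown: taken from left to right as drawn, either one is a 1,5-electrocyclisation of a C-vinyl azomethine ylide.

The 4-methoxyphenyl member and the 4-cyanophenyl member are built on one chain of five atoms, C4, N5, C7, C2 and C8, with a methyl group on C2 in each. On the left-hand side of each reaction stands an open-chain ylide: N5 carries the formal positive charge and a double bond to the methylene carbon C4, C7 carries the formal negative charge, and C2 is doubly bonded to the methylene end C8. On the right-hand side stands a neutral five-membered ring of N5, C7, C2, C8 and C4. For both members alike, one new bond closes that ring: C4-C8 forms. N5-C4 drops to a single bond, and C2-C8 drops to a single bond. C7-C2 rises to a double bond. The two formal charges are gone, and no pair of atoms bonded on the left-hand side is parted on the right-hand side. The one group changed is the aryl group on N5: 4-methoxyphenyl in the 4-methoxyphenyl member, 4-cyanophenyl in the 4-cyanophenyl member. On both sides of each reaction it is bonded directly to N5, an atom whose bonds change. Its methoxy or cyano group stands further off, at the ring position opposite the carbon bonded to N5.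

The four reaction energies are electronic energies, computed for the gas phase; right-hand side less left-hand side, taken between the reactant and the product, each at its lowest located minimum: that is either member's reaction energy; the structures of reactants and products were optimised once, at B3LYP-D3(BJ)/def2-SVP, and both levels use them; reaction energies are ranked with their signs, the more negative being the lower, and not ranked at 1.0 kcal/mol or less apart. At B3LYP/def2-SVP the 4-methoxyphenyl member shows a reaction energy of -43.3 kcal/mol, the 4-cyanophenyl member one of -49.8 kcal/mol; the 4-cyanophenyl member's reaction energy is the lower of the two, by 6.5 kcal/mol. The 4-methoxyphenyl member has a reaction energy of -43.1 kcal/mol at B3LYP-D3(BJ)/def2-SVP, the 4-cyanophenyl member one of -49.7 kcal/mol: the 4-cyanophenyl member is lower in reaction energy by 6.6 kcal/mol. The difference, the 4-cyanophenyl member's reaction energy less the 4-methoxyphenyl member's, is itself a reaction energy: that of a formal exchange, the 4-cyanophenyl member's reaction run forwards and the 4-methoxyphenyl member's run backwards. The 4-methoxyphenyl member's reaction energy shifts by +0.2 kcal/mol between B3LYP/def2-SVP and B3LYP-D3(BJ)/def2-SVP; the 4-cyanophenyl member's shifts by +0.1 kcal/mol; the difference reads -6.5 kcal/mol at B3LYP/def2-SVP and -6.6 kcal/mol at B3LYP-D3(BJ)/def2-SVP and so changes by 0.1 kcal/mol. The count for this class covers 122 pairs built from 78 reactions: signs aside, the median is 0.6 kcal/mol for a reaction energy's shift and 0.2 kcal/mol for a difference's change, and 0.7 kcal/mol bounds the change in eight pairs out of ten; ranking is possible at B3LYP/def2-SVP for 107 pairs: at B3LYP-D3(BJ)/def2-SVP the ranking comes out the same in 105, opposite in none, too close to call in 2; that count includes this pair. If a further pair from the class is to be judged, take the difference at B3LYP-D3(BJ)/def2-SVP to be its value at B3LYP/def2-SVP: within 0.7 kcal/mol of that value eight times out of ten; of the 107 ranked pairs the ranking survives in 105; the 0.2 kcal/mol of a difference compares with 0.6 kcal/mol for a reaction energy on its own: at least double; the accuracy of either level is not what these counts test. For this pair the rule is off by 0.1 kcal/mol, a miss within the 0.7 kcal/mol that covers eight pairs in ten; the 4-cyanophenyl member stays the lower member, at B3LYP/def2-SVP and at B3LYP-D3(BJ)/def2-SVP.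

How often such an estimate holds was counted on some computed cases of the class; for further cases it may hold less often.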